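Student: How high is the barrier when `O/C=C/O` and `CC(N)=O` close up into a small ring, and how near can I get to it before anything is computed for this pair?

Tutor: Start with the drawings and leave the energies for later. One partner, `O/[CH:7]=[CH:8]/O`, is a two-carbon unit: C7 and C8 are joined by a double bond, and both carbons carry a hydroxyl group. The other partner, `C[C:3](N)=[O:9]`, has a carbon C3 that is doubly bonded to O9 and also holds a methyl group and an amino group. The product is `C[C@@:3]1(N)[O:9][C@H:8](O)[C@H:7]1O`. Trace its ring atom by atom: C3, O9, C8, C7 and back to C3. That is a ring of four atoms, three carbons and one oxygen.

Now ask which bonds must change to get there. C3-C7 forms and O9-C8 forms; these are the two new bonds. C8-C7 drops to a single bond, and C3-O9 drops to a single bond as well. Four atoms, four bonds touched, and at the transition state the reacting atoms form a ring of four atoms.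

With the bond changes in hand, you can look for relatives of this reaction. What makes them one class, and over which reactions are its numbers counted?

The class is defined by the bonds that form and change their bond order (C3-C7 and O9-C8 form, and C8-C7 and C3-O9 change their bond order), by two reactant molecules and by the RGD1 data set, computed anew at B3LYP-D3(BJ)/def2-SVP; nothing else is shared by rule. The numbers of the class are counted over 40 of the reactions of this class from the RGD1 data set that we have computed anew, each with a path of our own that joins its two ends.

Before leaning on such a collection, ask how close it comes to its own entries. Energies need a convention, which I give once: the level is ωB97M-V/def2-TZVP//B3LYP-D3(BJ)/def2-SVP in the gas phase and the energies are given in electronic energy, unless something else is named; a barrier is counted from the complex of the two partners. Tested on itself, the card shows a mean absolute error of 12.3 kcal/mol for the card's own estimate of the barrier in electronic energy (the median of the other members), each member left out in turn. Keep that figure beside whatever follows.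

Where does the collection sit? Its centre is a median barrier of the class of 58.0 kcal/mol in electronic energy above the complex of the two partners. The spread around this anchor is marked at one end by a 10th-percentile barrier of the class of 35.1 kcal/mol and at the other by a 90th-percentile barrier of the class of 71.6 kcal/mol.

What does that give for our pair? Here the class card's estimate of 57.3 kcal/mol for the barrier in electronic energy above the complex of the two partners at ωB97M-V/def2-TZVP//B3LYP-D3(BJ)/def2-SVP in the gas phase, made without this reaction, came out 7.8 kcal/mol too low. Remember that this estimate is a statistic over relatives and says nothing calculated about our two molecules.

The saddle point located for this pair itself has a barrier of 65.1 kcal/mol in electronic energy above the complex of the two partners at ωB97M-V/def2-TZVP//B3LYP-D3(BJ)/def2-SVP in the gas phase. From one end of the path to the other, the calculation finds a reaction energy of 10.1 kcal/mol in electronic energy between the minima at the two ends of the path at ωB97M-V/def2-TZVP//B3LYP-D3(BJ)/def2-SVP in the gas phase. As for the position along the path, this is an early transition state.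

The same game can be played with the two new bonds. How long are they at the saddle points of the relatives? For the carbon-carbon contact the card has a 90th-percentile C3-C7 length of 2.07 Å at the transition states of the class. For the oxygen-carbon contact the range is bracketed by a 10th-percentile O9-C8 length of 1.93 Å and a 90th-percentile O9-C8 length of 2.36 Å. Turning to our pair, the class card's estimate of 1.83 Å for C3-C7 at the transition state, made without this reaction, came out 0.24 Å too short. Likewise, the class card's estimate of 2.14 Å for O9-C8 at the transition state, made without this reaction, came out 0.18 Å too long. The optimised saddle point of this reaction shows 2.07 Å for C3-C7 and 1.96 Å for O9-C8 at the transition state.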